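`[Pd+:3]([c:4]1nc2c(ncnc2N(C)C)n1[C@@H](C)c1cc(ccc1)N)(<-[P:2](c1ccccc1)(C)C)<-[OH:1][B-:6]1(OCCO1)[c:5]1ccc(F)cc1`

A: Two aryl groups meet here: a para-fluorophenyl ring held on boron B6 through C5, and a purine held on palladium Pd3 through C4.

B: Here is the step. `[Pd+:3]([c:4]1nc2c(ncnc2N(C)C)n1[C@@H](C)c1cc(ccc1)N)(<-[P:2](c1ccccc1)(C)C)<-[OH:1][B-:6]1(OCCO1)[c:5]1ccc(F)cc1>>[Pd:3]([c:5]1ccc(F)cc1)(<-[OH:1][B:6]1OCCO1)([c:4]1n([C@H](c2cc(ccc2)N)C)c2ncnc(N(C)C)c2n1)<-[P:2](C)(C)c1ccccc1` What happens here is the transmetalation of an aryl boronate to palladium.

A: Palladium Pd3 carries the purine, phosphorus P2 and the hydroxyl oxygen O1, and that oxygen also sits on boron B6. The purine bears a dimethylamino group, and one of its ring nitrogens bears a stereogenic carbon with a methyl group and an aminophenyl ring.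

B: The phosphine is dimethylphenylphosphine, bound through P2. Boron B6 holds four groups: C5, O1 and the two oxygens of a ring of five atoms closed by an ethylene bridge.

A: The origin of both geometries and energies is OrbMol v2 (a neural network potential). Now, what does the drawing leave open? Which group moves, and where is it at the outset?

B: At the start C5 is bound to B6 and already reaches the fourth site on Pd3. C5 leaves B6 for Pd3. On the end side of the arrow, both aryl groups sit on Pd3, and B6 keeps O1 and its two ring oxygens.

A: How do the two bonds to C5 develop along the way?

B: Before the step Pd3-C5 is 2.56 Å, at the transition state 2.20 Å, after the step 2.06 Å. Before the step C5-B6 is 1.64 Å, at the saddle point 1.97 Å.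

A: Does O1 stay on palladium, and what happens to the purine's bond?

B: Before the step Pd3-O1 is 2.12 Å, at the saddle point 2.12 Å. Pd3-C4 passes from 1.97 Å through 1.97 Å at the saddle point to 1.96 Å.

A: What arrangement surrounds palladium?

B: Around Pd3, C5 faces P2 and O1 faces C4 at the saddle. The angle C4-Pd3-C5 passes from 113° through 95° in the transition state to 88°.

A: The potential imitates ωB97M-V in def2-TZVPD. And what becomes of the shape at boron?

B: The sum of the three oxygen-boron-oxygen angles at B6 moves from 325° through 340° at the saddle to 360°.

A: How tall is the barrier?

B: Gas-phase electronic energy is meant, counted from the starting form, except where stated. The step climbs an 8.4 kcal/mol barrier in electronic energy. The path started from one initial conformer.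

A: And with heat and motion included?

B: The same crossing carries a barrier of 9.1 kcal/mol in free energy at 298 K, low modes treated after Grimme.

A: Where does the step end?

B: The end lies 8.5 kcal/mol below the start in electronic energy. The free energy of the step at 298 K comes to -7.8 kcal/mol. The end form then faces 16.9 kcal/mol in electronic energy for the reverse step. Just this step of the cycle was calculated.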